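Which bonds have to be made and broken in `C[C@H:7]1[O:3][C:4](=O)[CH2:2][CH:8]=[C:6]1F>>C/[CH:7]=[C:6](\F)[CH:8]=[CH2:2].O=[C:4]=[O:3]`?

The step drawn here, read from left to right, is a retro-hetero-Diels-Alder loss of carbon dioxide from a 3,6-dihydro-2-pyranone to a diene.

C2-C4 and C7-O3 break, and the six-membered ring of C7, O3, C4, C2, C8 and C6 opens into two molecules. C2-C8 rises to a double bond, as does C6-C7, while C8-C6 drops to a single bond. O3-C4 rises to a double bond.

What is each molecule? The left side is a cyclic ester: C4 is its carbonyl carbon, bonded to the ring oxygen O3 and to the methylene carbon C2. The right side holds a diene, the chain C2, C8, C6, C7, and carbon dioxide, made of C4, O3 and the carbonyl oxygen.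

What sits at the reacting atoms? C7 is a stereocentre bearing a methyl group and a hydrogen. C6 bears the fluorine. C2 ends up as the methylene end of the diene. There, the methyl group and the fluorine stand on the same side of C6-C7.

One set of geometries, optimised at B3LYP-D3(BJ)/def2-SVP, serves both levels; each reaction energy is taken between the separate, relaxed molecules of the two sides; the energies are electronic, in the gas phase.

The reaction energy of this step is -0.4 kcal/mol at B3LYP-D3(BJ)/def2-SVP, -6.3 kcal/mol at B3LYP-D3(BJ)/def2-TZVP; the shift is -5.9 kcal/mol.

For this class (492 counted steps), shifts run from -7.1 kcal/mol to -5.9 kcal/mol in eight cases of ten, with a median of -6.4 kcal/mol; this step, one of those counted, lies at the upper end of that span.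

On a further step of the class, the class's rule gives its reaction energy at B3LYP-D3(BJ)/def2-TZVP as the one at B3LYP-D3(BJ)/def2-SVP less 6.4 kcal/mol; the margin is 0.7 kcal/mol, as far as that span reaches from the median; the margin is on the shift between the two levels alone, not on how accurate either level is.

Worked on this step, -0.4 kcal/mol less 6.4 kcal/mol makes -6.8 kcal/mol; the calculation at B3LYP-D3(BJ)/def2-TZVP has -6.3 kcal/mol, 0.5 kcal/mol away, inside the margin.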